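`CC(=O)/[CH:7]=[N+:8](/C)[O-:6].CO[C:2]#[CH:4]>>CO[C:2]1=[CH:4][C@@H:7](C(C)=O)[N:8](C)[O:6]1`

`CC(=O)/[CH:7]=[N+:8](/C)[O-:6].C1CC1[C:2]#[CH:4]>>CC(=O)[C@@H:7]1[N:8](C)[O:6][C:2](C2CC2)=[CH:4]1`

The two reactions drawn here belong to one class: read from left to right, each is a 1,3-dipolar cycloaddition of a nitrone to an alkyne.

What stays the same in the methoxy member and the cyclopropyl member is the nitrone and the bonds it makes. Its C7-N8 double bond carries a positive formal charge on N8, and O6, bonded to N8, carries a negative one; N8 also holds a methyl group, and C7 holds one hydrogen and an acetyl group. The partner in each member is a terminal alkyne, with its hydrogen on C4 and the triple bond C4-C2. In both reactions two bonds form, C7-C4 and O6-C2. C7-N8 drops to a single bond, C4-C2 drops to a double bond, and the drawing shows no bond breaking outright. The one group that is changed stands on C2: the methoxy member has a methoxy group there, joined through its oxygen, and the cyclopropyl member has a cyclopropyl ring, joined through one of its three carbons. C2 gains a bond, the new one to O6, so the changed group sits directly on an atom of bond formation. Each product is a neutral ring of five atoms, running O6, C2, C4, C7, N8 and back to O6, with the acetyl, methyl and changed groups kept on their atoms.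

The geometries come from B3LYP-D3(BJ)/def2-SVP for both levels; gaps of 1.0 kcal/mol or less are left uncalled; the kind of energy and the medium stay the same throughout: electronic energy, in the gas phase; for either member a barrier is the height above the separated molecules.

At B3LYP-D3(BJ)/def2-SVP one finds a barrier of 5.7 kcal/mol for the methoxy member and of 8.3 kcal/mol for the cyclopropyl member; the gap is 2.6 kcal/mol, and the lower barrier is the methoxy member's.

At B3LYP-D3(BJ)/def2-TZVP the calculation gives 10.1 kcal/mol for the methoxy member and 12.3 kcal/mol for the cyclopropyl member: the two lie 2.2 kcal/mol apart, and the methoxy member has the lower barrier.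

With the change of level the methoxy member's barrier moves by +4.4 kcal/mol and the cyclopropyl member's by +4.0 kcal/mol; the gap, the cyclopropyl member's barrier less the methoxy member's, goes from +2.6 kcal/mol to +2.2 kcal/mol: a move of 0.4 kcal/mol.

With 438 pairs of 420 reactions of this class counted, barriers move by 4.9 kcal/mol in the median, gaps by 0.4 kcal/mol, each taken without its sign; in eight of ten pairs the gap moves by 0.8 kcal/mol at most; where the gap is called at B3LYP-D3(BJ)/def2-SVP, in 285 pairs, the order holds at B3LYP-D3(BJ)/def2-TZVP in 253, turns in none and is too close to call in 32; this pair is among those counted.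

For a further pair of this class, the gap at B3LYP-D3(BJ)/def2-SVP carries over to B3LYP-D3(BJ)/def2-TZVP as it is, within 0.8 kcal/mol in eight cases of ten; against a gap's 0.4 kcal/mol, a barrier's own median move is 4.9 kcal/mol: twice as much or more; the 0.8 kcal/mol comes from the spread of the gaps' moves and says nothing of the error of either level.

This pair's own move of the gap, 0.4 kcal/mol, lies within the 0.8 kcal/mol that covers eight cases of ten; the order of the two holds, with the methoxy member the lower at B3LYP-D3(BJ)/def2-SVP as at B3LYP-D3(BJ)/def2-TZVP.

How often such an estimate holds was counted on some computed cases of the class; for further cases it may hold less often.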